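Bonds to make and break in `FC(F)[C:5]#[N+:7][S-:9].C1C[C:2](=[O:1])CCO1>>FC(F)[C:5]1=[N:7][S:9][C:2]2(CCOCC2)[O:1]1`: C5-O1 and S9-C2 form, and nothing breaks outright. C5-N7 drops to a double bond and O1-C2 drops to a single bond. As drawn, from left to right, this step is a 1,3-dipolar cycloaddition of a nitrile sulfide to a carbonyl group.

Left-hand partner first: `FC(F)[C:5]#[N+:7][S-:9]`. Read it as a three-atom chain, C5, N7, S9. C5 carries a difluoromethyl group, whose carbon holds two fluorines and one hydrogen, and C5 is triple-bonded to N7. N7 has the formal positive charge and is bonded to C5 and S9, nothing else. S9 is the terminal atom, has the formal negative charge and is bonded to N7 alone. Note for later: C5 and S9, the two ends of the chain, each pick up a new bond; N7 picks up none.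

Right-hand partner: `C1C[C:2](=[O:1])CCO1`, a cyclic ketone. Its ring is six-membered, with five carbons and one oxygen. C2 is the carbonyl carbon, double-bonded to O1, with a ring methylene group on each side. The ring oxygen is separated from C2 by two methylene groups in either direction, and none of its bonds changes. The ring has no substituents.

Pairing of the ends: O1 bonds to C5, and C2 bonds to S9.

The product `FC(F)[C:5]1=[N:7][S:9][C:2]2(CCOCC2)[O:1]1` holds a new five-membered ring. Its members are O1, C5, N7, S9 and C2. C5 now bears the difluoromethyl group, O1 and a double bond to N7. C2 is a spiro centre, shared with the old six-membered ring, and bears O1 and S9. The formal charges are gone.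

Both barriers are electronic energies in the gas phase, counted from the separated molecules, on geometries from B3LYP-D3(BJ)/def2-SVP. Between M06-2X/def2-TZVP and ωB97M-V/def2-TZVP this step's barrier moves by -2.2 kcal/mol: from 7.9 kcal/mol to 5.7 kcal/mol. For that change the class's median is -1.9 kcal/mol over 42 steps computed alike; eight of ten lie between -2.5 kcal/mol and -1.4 kcal/mol; this step lies inside that span. For a next step of this class computed alike: add the class's median to the barrier at M06-2X/def2-TZVP and allow for 0.6 kcal/mol: in eight of ten or more of these steps the sum lay that near the barrier at ωB97M-V/def2-TZVP. On this step itself 7.9 kcal/mol with the median added gives 6.0 kcal/mol, 0.3 kcal/mol from the 5.7 kcal/mol at ωB97M-V/def2-TZVP: within that allowance; with nothing added the two barriers lie 2.2 kcal/mol apart; this step is one of the 42 steps counted.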